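`C[C:5]#[N+:1][N-:7][C:3](OC(F)(F)F)=[CH2:9]`

A methyl group sits on C5 and a trifluoromethoxy group on C3, the atom next to the methylene end C9, in `C[C:5]#[N+:1][N-:7][C:3](OC(F)(F)F)=[CH2:9]>>C[C:5]1=[N:1][N:7]=[C:3](OC(F)(F)F)[CH2:9]1`. The step drawn here, read from left to right, is a 1,5-electrocyclisation of an N-vinyl nitrile imine. The reactant is an open chain. C5 is triple-bonded to N1, which bears a formal positive charge; N1 is joined to N7, which bears a formal negative charge and is bonded to C3. C3 holds a double bond to C9, and C9 carries two hydrogens. The product is a neutral five-membered ring of C5, N1, N7, C3 and C9, with the two nitrogens adjacent. One new bond appears on the product side: C5-C9 forms, joining the two ends of the five-atom chain. No bond breaks. C5-N1, a triple bond on the left, is a double bond on the right. C3-C9 drops to a single bond. N7-C3 rises to a double bond. In the ring, C9 is a methylene carbon between C3 and C5, and the methyl group on C5 stands next to it. Only the level of the energy changes: the geometries are those of B3LYP-D3(BJ)/def2-SVP; by reaction energy is meant the difference between the reactant and the product, each at its lowest located minimum; the energies are electronic, in the gas phase. At B3LYP-D3(BJ)/def2-SVP this step's reaction energy is -37.7 kcal/mol; at ωB97M-V/def2-TZVP it is -49.2 kcal/mol; that is a shift of -11.5 kcal/mol. Among the 133 steps counted for this class, the shift has a median of -11.2 kcal/mol, eight of ten from -12.4 kcal/mol to -10.3 kcal/mol; this step, one of those counted, lies inside that span. On a further step of the class, take 11.2 kcal/mol off the value at B3LYP-D3(BJ)/def2-SVP, and the result estimates its reaction energy at ωB97M-V/def2-TZVP, allowing 1.2 kcal/mol (how far the span above reaches from its median); it is the shift's spread that the margin measures: how near either level comes to the true value is another matter. Worked on this step, -37.7 kcal/mol less 11.2 kcal/mol makes -48.9 kcal/mol; at ωB97M-V/def2-TZVP the calculation gives -49.2 kcal/mol, a gap of 0.3 kcal/mol, inside the margin.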